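`CC(=O)[C:5]#[N+:3][N-:8]C.C[N:2]=[CH2:9]`

The ring of five atoms in which the bonds change takes in C5, N3 and N8 of one molecule and N2 and C9 of the other, in this reaction: `CC(=O)[C:5]#[N+:3][N-:8]C.C[N:2]=[CH2:9]>>CC(=O)[C:5]1=[N:3][N:8](C)[CH2:9][N:2]1C`.

The step drawn here, read from left to right, is a 1,3-dipolar cycloaddition of a nitrile imine to an imine.

The molecule on the left, `C[N-:8][N+:3]#[C:5]C(C)=O`, holds a chain of three atoms with N3 in the middle: a triple bond joins C5 to N3, and a single bond joins N3 to N8. N3 bears a formal positive charge and N8 a formal negative charge. An acetyl group sits on C5, and a methyl group sits on N8. The partner, `[CH2:9]=[N:2]C`, is an imine with a double bond between N2 and C9; a methyl group sits on N2, and C9 is a methylene end with two hydrogens.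

The product side holds one molecule, `CC(=O)[C:5]1=[N:3][N:8](C)[CH2:9][N:2]1C`, a ring of five atoms, three of them nitrogen, drawn with no formal charge. The two ends of the chain, C5 and N8, meet the two ends of the imine. C5-N2 forms, and N8-C9 forms, each a new bond from a carbon to a nitrogen. C5-N3 drops to a double bond, and N2-C9 drops to a single bond.

The two reaction energies told here are taken between the separate, relaxed molecules of the two sides, as the product side's energy less the reactant side's; throughout this class two molecules become one; geometries, harmonic frequencies and energies are all computed at B3LYP-D3(BJ)/def2-SVP in the gas phase; 298.15 K, every species an ideal gas at 1 atm.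

In electronic energy the reaction energy is -64.9 kcal/mol, in free energy -45.3 kcal/mol: this step's correction comes to +19.6 kcal/mol.

By itself the entropy term is +15.8 kcal/mol: of two molecules' translation and rotation only one molecule's is left in the product; the rest of the correction, +3.8 kcal/mol, is zero-point energy and thermal enthalpy.

Over 22,021 computed steps of every class in which two molecules become one (up to 28 non-hydrogen atoms), the median of the corrections is +18.1 kcal/mol and four in five fall between +16.1 kcal/mol and +19.7 kcal/mol; for a step whose class is not counted, that gives: electronic reaction energy plus 18.1 kcal/mol, margin 2.0 kcal/mol. That count is mostly of cycloadditions, though, and a whole class of any kind can lie outside its margin, often at about 15 kcal/mol.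

In this class by itself 49 steps are counted: a median correction of +19.2 kcal/mol, with four in five from +18.1 kcal/mol to +20.5 kcal/mol; this step lies inside that range.

The finer rule puts the reaction energy in free energy of a further step of the class at its electronic reaction energy plus 19.2 kcal/mol, margin 1.3 kcal/mol, that range's farthest reach from its median; what the margin covers is the correction's spread, not the error of a reaction energy.

Worked on this step, the rule by the count of molecules gives -46.8 kcal/mol; computed: -45.3 kcal/mol; 1.5 kcal/mol apart, inside the count's margin of 2.0 kcal/mol.

With the class known, -64.9 kcal/mol plus 19.2 kcal/mol comes to -45.7 kcal/mol, which leaves 0.4 kcal/mol to the computed -45.3 kcal/mol, inside the class's margin of 1.3 kcal/mol; of the two the class's rule lands nearer.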